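Two bonds have to be made in `C1C[N+:3]([O-:5])=[CH:9]C1.CCC[C:6]#[N:2]>>CCC[C:6]1=[N:2][C@@H:9]2CCC[N:3]2[O:5]1`: C9-N2 and O5-C6. As drawn, from left to right, this step is a 1,3-dipolar cycloaddition of a nitrone to a nitrile. The nitrone `[O-:5][N+:3]1=[CH:9]CCC1` is a five-membered ring of N3, C9 and three methylene groups. N3 carries the formal positive charge, and O5, bonded to N3 alone, carries the formal negative charge. C9 is doubly bonded to N3 and bears one hydrogen and a ring methylene group; N3 bears the other ring methylene group at its far side. The nitrile `CCC[C:6]#[N:2]` is an open chain: a propyl group stands on C6, and C6 is triply bonded to N2, which bears nothing else. Of the four atoms that receive new bonds, C9 and O5 lie in the nitrone with N3 between them, while C6 and N2 are neighbours in the nitrile. C9-N2 joins the carbon end of the nitrone to the nitrogen end of the nitrile, and O5-C6 joins its oxygen end to the carbon of the nitrile. No pair of bonded atoms comes apart as drawn. C9-N3 drops to a single bond, and N2-C6 drops to a double bond. O5-N3 is drawn as a single bond on both sides of the arrow. The product `CCC[C:6]1=[N:2][C@@H:9]2CCC[N:3]2[O:5]1` holds a new ring of O5, C6, N2, C9 and N3, fused to the old ring along C9-N3; it carries no formal charges, the propyl group remains on C6, and C9, with its hydrogen, is now a stereocentre. In this class two molecules meet at the saddle point; level, geometries and harmonic frequencies: B3LYP-D3(BJ)/def2-SVP, gas phase; both barriers count from the separated molecules. Added here is the change in zero-point energy, the energy that a molecule's vibrations keep even at absolute zero. The barrier goes from 7.9 kcal/mol in electronic energy to 9.4 kcal/mol with zero-point energy: by +1.5 kcal/mol. In the 49 reactions counted for this class the median correction is +1.5 kcal/mol, four in five from +1.1 kcal/mol to +1.7 kcal/mol. A margin of 0.4 kcal/mol around the electronic barrier plus 1.5 kcal/mol took in at least four in five of these reactions: keep it for a further reaction. Here: 7.9 kcal/mol plus 1.5 kcal/mol makes 9.4 kcal/mol, against 9.4 kcal/mol computed: 0.0 kcal/mol apart, inside the margin.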